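Student: If a paper quotes one barrier for this fragmentation, how far does that number depend on the level at which it was evaluated?

Tutor: Let us begin with the molecule as drawn, `[H]/N=[CH:5]/[C:8](C)=[C:3](/C)[O:9]N`. C5 is the carbon of an imine group and carries one hydrogen. It is bonded to C8, which bears a methyl group and is joined by a double bond to C3. C3 bears a methyl group of its own and the oxygen O9, and O9 in turn carries an amino group. The products are the alkyne `C[C:3]#[C:8]C` and the fragment `[H]/N=[CH:5]/[O:9]N`, in which O9 sits on C5.

Read the changes off these drawings. C5-O9 forms. C8-C5 breaks, and C3-O9 breaks. C3-C8, drawn as a double bond in the reactant, is a triple bond in the alkyne. The atoms C5, C8, C3 and O9 are the reacting atoms, and at the saddle point they form a ring of four atoms.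

The saddle point and the minima on both sides of it were optimised at one level, and every other level is a single point on those geometries. Before any energy, the convention: the level is B3LYP-D3(BJ)/def2-SVP in the gas phase and the energies are given in electronic energy, unless something else is named; a barrier is counted from the minimum at the reactant end of the path.

Two questions are now open. What does leaving out the dispersion correction, with basis set and geometries kept, do to the barrier? And what does going to the other named level do?

For the first question, in electronic energy in the gas phase, the change from B3LYP-D3(BJ)/def2-SVP to B3LYP/def2-SVP//B3LYP-D3(BJ)/def2-SVP moves the barrier, counted from the minimum at the reactant end of the path, by 0.4 kcal/mol, which counts as about the same. For the second question, in electronic energy in the gas phase, the change from B3LYP-D3(BJ)/def2-SVP to M06-2X/def2-TZVP//B3LYP-D3(BJ)/def2-SVP raises the barrier, counted from the minimum at the reactant end of the path, by 2.6 kcal/mol.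

How high, then, is the barrier itself in each case? The geometry's own level yields an 87.7 kcal/mol barrier in electronic energy above the minimum at the reactant end of the path at B3LYP-D3(BJ)/def2-SVP in the gas phase. Next in the same order stands an 87.3 kcal/mol barrier in electronic energy above the minimum at the reactant end of the path at B3LYP/def2-SVP//B3LYP-D3(BJ)/def2-SVP in the gas phase. The third evaluation comes out as a 90.2 kcal/mol barrier in electronic energy above the minimum at the reactant end of the path at M06-2X/def2-TZVP//B3LYP-D3(BJ)/def2-SVP in the gas phase.

What of the energy between the two ends of the path? The optimisation level has a reaction energy of 35.1 kcal/mol in electronic energy between the minima at the two ends of the path at B3LYP-D3(BJ)/def2-SVP in the gas phase. The single point that comes second yields a reaction energy of 32.9 kcal/mol in electronic energy between the minima at the two ends of the path at B3LYP/def2-SVP//B3LYP-D3(BJ)/def2-SVP in the gas phase. For the remaining level the calculation finds a reaction energy of 30.3 kcal/mol in electronic energy between the minima at the two ends of the path at M06-2X/def2-TZVP//B3LYP-D3(BJ)/def2-SVP in the gas phase.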